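Question: what barrier and what transition state does the calculation give for the rearrangement of `[CH2:10]=[CH:4][CH2:11][O:3][c:7]1[cH:1][cH:12][c:5](-c2c(F)c(F)c(F)c(F)c2F)[cH:8][cH:13]1` into `C=CC[C@@H]1C=C(c2c(F)c(F)c(F)c(F)c2F)C=CC1=O`?

The forecaster thought of a sigmatropic shift of an aryl allyl ether, with six atoms moving in concert through a cyclic chair and no intermediate on the way. In the drawn structure the ether oxygen O3 is bonded to the ring carbon C7 and carries the allyl chain of C11, C4 and C10. C1 is a ring carbon next to C7, and C5, para to C7, carries the pentafluorophenyl group. The bond C1-C10 forms and O3-C11 breaks. C7-O3 rises to a double bond, C11-C4 rises to a double bond, C4-C10 drops to a single bond, and the ring becomes a cyclohexadienone.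

The forecaster reasoned that the barrier would be governed by two costs: partly breaking a carbon-oxygen single bond and disturbing the ring's sextet while the new carbon-carbon bond was still incomplete. The forecaster argued that the dienone should be higher in energy than the ether. It reasoned that the transition state should therefore lean toward the product. The forecaster assumed that the concerted reorganisation would keep it from being truly late. The forecaster concluded that the transition state would be central. The forecaster pictured a rather loose chair, with the forming bond C1-C10 still fairly long and the breaking bond O3-C11 clearly stretched. The forecaster reasoned that the pentafluorophenyl group would drain density from the ring. It expected this to make C1 a poorer nucleophile toward the allyl end. It reasoned that the barrier should therefore be a little higher than for a bare phenyl ether. The forecaster argued that freezing the allyl chain into the chair should add an entropic cost to the free energy.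

Now for the geometry. Along the path the ether link goes from O3-C11 measuring 1.42 Å at the reactant end of the path to O3-C11 measuring 2.15 Å at the transition state. The forecast of 1.92 Å for O3-C11 is 0.23 Å shorter than the calculated value. Of the new carbon-carbon bond, the path records C1-C10 measuring 1.57 Å at the product end of the path and C1-C10 measuring 2.21 Å at the transition state. The forecast of 2.25 Å for C1-C10 is 0.04 Å longer than the calculated value and counts as a hit.

Energies come next, and here barriers are counted from the reactant at its lowest located minimum; unless something else is named they are given in free energy (harmonic, 1 atm), in the gas phase, at ωB97X-D/def2-TZVP//B3LYP-D3(BJ)/def2-SVP. Between the two structures the calculation gives a reaction energy of 8.9 kcal/mol in free energy (harmonic, 1 atm) between the separate, relaxed molecules of the two sides at ωB97X-D/def2-TZVP//B3LYP-D3(BJ)/def2-SVP in the gas phase. For the climb itself, keeping the structures of the saddle point and of the minima on both sides as B3LYP-D3(BJ)/def2-SVP gave them, the barrier in free energy (harmonic, 1 atm) above the reactant at its lowest located minimum in the gas phase is 34.6 kcal/mol at B3LYP-D3(BJ)/def2-SVP, 32.6 kcal/mol at B3LYP-D3(BJ)/6-31G(d), 37.9 kcal/mol at PBE0-D3(BJ)/def2-SVP, 40.5 kcal/mol at ωB97M-V/def2-TZVP and 40.5 kcal/mol at ωB97X-D/def2-TZVP. The blind forecast of 35.0 kcal/mol for the barrier in free energy (harmonic, 1 atm) above the reactant at its lowest located minimum at ωB97X-D/def2-TZVP//B3LYP-D3(BJ)/def2-SVP in the gas phase lies 5.5 kcal/mol under the calculated value. Turning to solvent models, going from the gas phase to a conductor-like polarizable continuum model of acetonitrile at B3LYP-D3(BJ)/def2-SVP, in electronic energy, lowers the barrier, counted from the reactant at its lowest located minimum, by 1.9 kcal/mol. Going from the gas phase to the SMD (solvation model based on density) continuum model of toluene at B3LYP-D3(BJ)/def2-SVP, in electronic energy, moves the barrier, counted from the reactant at its lowest located minimum, by 0.7 kcal/mol, which counts as about the same.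

The last question is how far each bond has come, and here by bond order is meant the Wiberg bond order in the IAO basis, by charge the IAO charge, at B3LYP-D3(BJ)/def2-SVP. The two bonds that form and break carry a C1-C10 bond order of 0.36 at the transition state and an O3-C11 bond order of 0.28. Within the ring of six atoms the transition state has a C7-O3 bond order of 1.46, a C11-C4 bond order of 1.52 and a C4-C10 bond order of 1.42. In the carbon ring that bears the pentafluorophenyl group it has a C1-C12 bond order of 1.28, a C12-C5 bond order of 1.52 and a C8-C13 bond order of 1.61. On the oxygen the path shows O3 with a charge of -0.32 e at the reactant end of the path and O3 with a charge of -0.44 e at the transition state. C1-C10 has made 39% of its change in bond order, and O3-C11 has made 71% of its change in bond order. On average the two forming and breaking bonds stand at 55% of their change in bond order, with a synchronicity of 0.71 at the transition state. On the overall look of the saddle region, the blind forecast that the transition state would be central holds: the saddle point is central.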